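`CC(=O)/[CH:9]=[N+:5](/C)[O-:1].C1CC1[N:3]=[CH2:8]`

Five atoms make up the ring in which the bonds change: C9, N5 and O1 on one molecule, N3 and C8 on the other. The drawn reaction holds all five: `CC(=O)/[CH:9]=[N+:5](/C)[O-:1].C1CC1[N:3]=[CH2:8]>>CC(=O)[C@H:9]1[N:5](C)[O:1][CH2:8][N:3]1C1CC1`. As drawn, from left to right, this step is a 1,3-dipolar cycloaddition of a nitrone to an imine.

Take the left-hand molecule. C9 carries an acetyl group and one hydrogen and is double-bonded to N5. N5 carries a methyl group and the formal plus charge, and O1 sits on N5 with the formal minus charge. Now the right-hand molecule. N3 carries a cyclopropyl group and is double-bonded to C8, a methylene end.

As drawn, two bonds form, C9-N3 and O1-C8. C9-N5 drops to a single bond, and N3-C8 drops to a single bond. N5-O1 is a single bond on both sides of the drawing. In the product, C9 carries N3, N5, the acetyl group and a hydrogen, O1 is bonded to N5 and C8, and the formal charges are gone. The methyl group on N5 and the cyclopropyl group on N3 stay on their atoms. The transition state in the calculation is endo, the cyclopropyl group on N3 pointing to the side of N5, and s-trans, the oxygen of the carbonyl group on C9 lying on the side of its bond to C9 away from the double bond C9-N5.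

Now to the computed path. Unless the sentence names something else, read every energy as electronic energy at B3LYP-D3(BJ)/def2-SVP in the gas phase and every barrier as measured from the complex of the two partners. Throughout, the bond orders are of Wiberg's kind, in the IAO basis.

The atoms to look at are C9 and N3, and O1 and C8. 3% into the stretch of the path in which the bonds change, the electronic energy at B3LYP-D3(BJ)/def2-SVP in the gas phase stands at 5.9 kcal/mol above the complex of the two partners; C9-N3 is 2.65 Å long (bond order 0.04), O1-C8 is 2.47 Å long (0.07).

Where does the transition state lie? The transition state comes at 58% of the stretch of the path in which the bonds change.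

How high does the energy stand there? The calculation gives a 19.7 kcal/mol barrier in electronic energy above the complex of the two partners at B3LYP-D3(BJ)/def2-SVP in the gas phase. Next to it stands a 19.2 kcal/mol barrier in electronic energy above the complex of the two partners at ωB97M-V/def2-TZVP//B3LYP-D3(BJ)/def2-SVP in the gas phase.

Is this transition state early or late? Early or late is judged here by the bond orders: on average the two forming bonds have come 45% of their way at the transition state (early under 40%, late over 60%), which makes it central; the place on the way, in per cent of the stretch, is a second measure. Along the path the bonds change in one stage.

Once more the eye goes to C9-N3 and O1-C8. 100% into the stretch of the path in which the bonds change, the electronic energy at B3LYP-D3(BJ)/def2-SVP in the gas phase stands at 4.2 kcal/mol below the complex of the two partners; C9-N3 is 1.49 Å long (bond order 0.94), O1-C8 is 1.51 Å long (0.88). From the point at 100% of that stretch the energy has 5.4 kcal/mol yet to fall to the minimum at the product end of the path. The path as a whole has a reaction energy of -9.6 kcal/mol in electronic energy between the minima at the two ends of the path at B3LYP-D3(BJ)/def2-SVP in the gas phase. With the geometries unchanged, a better level, ωB97M-V/def2-TZVP, gives this step a reaction energy of -18.0 kcal/mol.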